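Look first at what sits on the reacting atoms in `CCC[C:5][N:6](C)C.C[SiH3:3]>>CCC[C@H:5]([N:6](C)C)[SiH2:3]C`. C5 bears a propyl chain and, through N6, a dimethylamino group, and nothing else. Si3 bears a methyl group and two further hydrogens beside H3. You can also read off the bonds that must change: C5-Si3 forms, C5-H3 forms and Si3-H3 breaks. So two bonds form and one breaks, and H3 moves from silicon to carbon.

The step drawn here, read from left to right, is an insertion of a singlet carbene into the Si-H bond of a hydrosilane.

What would you expect from the structures alone? The forecaster reasoned that the lone pair on N6 would donate into the empty p orbital on C5. That donation should turn C5 into a nucleophile with its electrophilic character quenched. A nucleophilic carbene would then attack Si3 with its filled lone pair and would leave H3 in place at the outset. The forecaster argued that silicon could accept a fifth ligand. C5-Si3 should therefore be built while H3 stayed mostly on Si3. The forecaster pictured two stages over a single saddle point: C5-Si3 would come first and H3 would cross to C5 only beyond it. The forecaster expected a central transition state since the carbon-silicon bond would be advanced while the hydrogen transfer would have hardly begun. The forecaster reasoned that the quenched electrophilicity and the need to organise a pentacoordinate silicon would both push the barrier up.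

Now walk the path with me. For the energies, note that energies are given in electronic energy at B3LYP-D3(BJ)/def2-SVP in the gas phase, unless something else is named, and a barrier is counted from the complex of the two partners. For the bonds, note that the bond orders are of Wiberg's kind, in the IAO basis.

Fix your eye on C5-Si3, C5-H3 and Si3-H3. 26% into the stretch of the path in which the bonds change, the electronic energy at B3LYP-D3(BJ)/def2-SVP in the gas phase stands at 2.3 kcal/mol above the complex of the two partners; C5-Si3 is 2.42 Å long (bond order 0.30), C5-H3 is 2.28 Å long (0.06), Si3-H3 is 1.51 Å long (0.86).

Where does the transition state lie? The transition state comes at 75% of the stretch of the path in which the bonds change. The blind forecast that the transition state would be central holds: judged by how far the bond changes have come at the transition state, 44% on average (under 40% early, over 60% late), the transition state is central; the per cent of the stretch says where it lies on the way, which is another measure.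

How high is the climb? The calculation finds a barrier in electronic energy above the complex of the two partners at ωB97M-V/def2-TZVP//B3LYP-D3(BJ)/def2-SVP in the gas phase that comes to 6.2 kcal/mol. Beside it stands a barrier in electronic energy above the complex of the two partners at B3LYP-D3(BJ)/def2-SVP in the gas phase that comes to 5.5 kcal/mol. The blind forecast of 20.0 kcal/mol for the barrier in electronic energy above the complex of the two partners at B3LYP-D3(BJ)/def2-SVP in the gas phase came out 14.5 kcal/mol too high.

Do the bonds change one after the other? The blind forecast that C5-Si3 would change before C5-H3 along the path holds: along the path C5-Si3 changes before C5-H3. Along the path C5-Si3 changes before Si3-H3, and along the path Si3-H3 and C5-H3 change together. As for the shape of the path, the blind forecast that the path would run in two stages does not hold: along the path the bonds change in one stage.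

Now go past the saddle point and look at C5-H3 and Si3-H3. 99% into the stretch of the path in which the bonds change, the electronic energy at B3LYP-D3(BJ)/def2-SVP in the gas phase stands at 15.7 kcal/mol below the complex of the two partners; C5-Si3 is 1.92 Å long (bond order 0.86), C5-H3 is 1.17 Å long (0.85), Si3-H3 is 2.03 Å long (0.06). At 99% of that stretch the path is not yet at its end: the energy there lies 32.8 kcal/mol above the minimum at the product end of the path. The whole step carries a -48.5 kcal/mol reaction energy in electronic energy between the minima at the two ends of the path at B3LYP-D3(BJ)/def2-SVP in the gas phase.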